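Look at what sits on the reacting atoms in this reaction: `Brc1ccc([C:4]#[N+:3][S-:5])cc1.CC(C)(C)[C:8]#[CH:1]>>CC(C)(C)[c:8]1[s:5][n:3][c:4](-c2ccc(Br)cc2)[cH:1]1`. As drawn, from left to right, this step is a 1,3-dipolar cycloaddition of a nitrile sulfide to an alkyne. Start with the left-hand molecule. You see a para-bromophenyl group attached at C4, and C4 is drawn with a triple bond to N3. N3 carries a formal plus charge and is bonded to S5, which carries a formal minus charge. What about the partner? It is a terminal alkyne: C1 bears one hydrogen, C8 bears a tert-butyl group, and a triple bond joins the two carbons. Which atoms meet? C4 bonds to C1, the carbon with the hydrogen, and S5 bonds to C8, the carbon with the tert-butyl group. You can count two bonds that form, C4-C1 and S5-C8. What do they close? Follow the ring in the product from C1: C4, N3, S5, C8 and back to C1, five atoms, with sulfur and nitrogen as neighbours. And the two triple bonds? C4-N3 and C1-C8 are drawn as triple bonds in the reactants and stand as ring bonds in the product. What of the formal charges? The product is drawn with none, and N3 and S5 are neutral ring atoms. Nothing was optimised in a solvent model: the gas-phase geometries are kept, and the energy in such a model is computed on them as they are; the level is B3LYP-D3(BJ)/def2-SVP throughout, and the kind of energy is electronic; each barrier stands above the separated molecules. From the gas phase to a conductor-like polarizable continuum model of toluene this step's barrier goes from 6.4 kcal/mol to 7.8 kcal/mol; the shift with the change of medium is +1.4 kcal/mol. Among the steps counted for the class, 413 in all, this change of medium moves the barrier by +1.3 kcal/mol in the median; +1.0 kcal/mol to +2.0 kcal/mol covers eight of ten steps; this step belongs to those counted and lies within that span. As for a further step of this class, to get the barrier in the conductor-like model of toluene, add 1.3 kcal/mol to the one in the gas phase, plus or minus 0.7 kcal/mol (so far does the span reach from its median); the margin takes up the spread of the shift: how near a continuum model comes to a real solvent is another matter; with 0.7 kcal/mol of margin on 1.3 kcal/mol, eight cases of ten share the sign of the shift, while its size runs from +1.0 kcal/mol to +2.0 kcal/mol. On the present step 6.4 kcal/mol plus 1.3 kcal/mol comes out at 7.7 kcal/mol, and the calculation in the conductor-like model of toluene has 7.8 kcal/mol, so that 0.1 kcal/mol lies between the two, inside the margin; had nothing been added, 1.4 kcal/mol would lie between the two.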